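Which bonds have to be made and broken in `CC(C)O[C:2](=[CH2:7])[N-:5][N+:6]#[C:1]c1ccccc1>>CC(C)O[C:2]1=[N:5][N:6]=[C:1](c2ccccc2)[CH2:7]1`, and what does the calculation give for this step?

As drawn, from left to right, this step is a 1,5-electrocyclisation of an N-vinyl nitrile imine.

C1-C7 is the one bond to be made, and it closes the ring. No pair of atoms bonded on the left comes apart on the right, and the drawing has no bond that breaks outright. The drawn bond multiplicity changes at three other places. C2-C7 drops to a single bond from a double bond. N5-C2 rises to a double bond from a single bond. C1-N6 is a triple bond on the left and a double bond on the right.

The reactant is an open chain with two carbon ends. One end is C7, a methylene carbon. The other end is C1, which carries the phenyl group. C2 carries the isopropoxy group through its oxygen. N5 bears a formal negative charge and N6 a formal positive charge, and the molecule as a whole is neutral. The product is a neutral five-membered ring of three carbons and two adjacent nitrogens, and C7 is the one ring atom that carries hydrogen. The formal charges on N5 and N6 are gone on the product side. C1 has two bonded neighbours on the left and three on the right, while C7 has three on the left and four on the right.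

In this class one molecule becomes another; both reaction energies are differences between the reactant and the product, each at its lowest located minimum, product side less reactant side; geometries, harmonic frequencies and energies are all computed at B3LYP-D3(BJ)/def2-SVP in the gas phase. This step's reaction energy: -44.7 kcal/mol in electronic energy, -42.8 kcal/mol with zero-point energy; the correction is +1.9 kcal/mol. Zero-point energy is what vibrations hold even at absolute zero; the number of molecules stays the same, so no free motion is traded for vibration: the correction comes from vibrations that have grown stiffer or softer. Leaving the class aside and counting all 14,077 computed steps in which one molecule becomes another, none larger than 26 non-hydrogen atoms, the corrections have their median at 0.0 kcal/mol; -0.9 kcal/mol to +1.8 kcal/mol holds four in five; without a class to go by, the estimate is the electronic reaction energy itself, give or take 1.8 kcal/mol. +1.5 kcal/mol is the median correction of 133 counted steps of this one class; four in five of them lie from +1.2 kcal/mol to +1.7 kcal/mol; this step lies over that range. To estimate the reaction energy with zero-point energy of a further step of this class, add 1.5 kcal/mol to its electronic reaction energy and allow 0.3 kcal/mol, as far as that range reaches from the median; such a margin covers the correction alone and says nothing of how accurate either reaction energy is. On this step the coarser rule adds nothing: -44.7 kcal/mol against -42.8 kcal/mol computed, 1.9 kcal/mol apart, outside the coarser rule's margin of 1.8 kcal/mol. Worked with the class's median, -44.7 kcal/mol plus 1.5 kcal/mol comes to -43.2 kcal/mol, 0.4 kcal/mol from the computed -42.8 kcal/mol, outside the class's margin of 0.3 kcal/mol; on this step the class's rule is the closer of the two. B3LYP-D3(BJ)/def2-SVP puts this step's electronic reaction energy too high: on the same geometries ωB97M-V/def2-TZVP gives -56.1 kcal/mol.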